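`N#CC[C:2](CC#N)=[C:3]=O.[CH:7]#[CH:5]`

Two bonds have to be made, C2-C5 and C3-C7, and two others, C2-C3 and C7-C5, have to give up one bond order each, in the reaction `N#CC[C:2](CC#N)=[C:3]=O.[CH:7]#[CH:5]>>N#CC[C:2]1(CC#N)[C:3](=O)[CH:7]=[CH:5]1`. As drawn, from left to right, this step is a [2+2] cycloaddition of a ketene with an alkyne to a cyclobutenone.

The left-hand molecule, `N#CC[C:2](=[C:3]=O)CC#N`, has C2 double-bonded to C3, and C3 double-bonded in turn to oxygen. C3 bears nothing beyond these two double bonds: it has no hydrogen and no substituent. C2 bears two identical cyanomethyl groups, each a methylene carbon with a cyano group at its end, and it has no hydrogen either. These two arms take no part in the bond changes: their methylene carbons and their carbon-nitrogen triple bonds stand unchanged on both sides of the arrow.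

The right-hand molecule, `[CH:7]#[CH:5]`, is ethyne, with the two carbons C7 and C5 joined by a triple bond. Each bears one hydrogen and nothing else, and as drawn the two ends are identical. The labels tell them apart only by their partners in the product, C5 being the carbon that meets C2 and C7 the carbon that meets C3.

C2-C5 forms between the carbon with the two arms and one alkyne carbon, and C3-C7 forms between the carbon with the oxygen and the other alkyne carbon. C2-C3 drops to a single bond, and C7-C5 drops to a double bond. No atom leaves and no hydrogen moves. The product, `N#CC[C:2]1(CC#N)[CH:5]=[CH:7][C:3]1=O`, has a new ring of four carbons. In it C2 bears its two cyanomethyl groups and no hydrogen, C3 bears a ketone oxygen, and C7 and C5 each keep one hydrogen on the ring double bond.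

Counted from the separated molecules; in this class two molecules meet at the saddle point; all at B3LYP-D3(BJ)/def2-SVP, geometries and harmonic frequencies too, as ideal gases at 298.15 K and 1 atm each. The Gibbs free energy of activation is the electronic barrier plus the changes in zero-point energy and thermal enthalpy, plus the entropy term, which is minus the temperature times the change in entropy. 20.5 kcal/mol in electronic energy, 31.3 kcal/mol in free energy: a correction of +10.8 kcal/mol. The entropy term alone comes to +11.2 kcal/mol: at the saddle point two molecules move as one unit, and free motion has turned into vibration. In the 70 reactions counted for this class the median correction is +11.9 kcal/mol, four in five from +10.2 kcal/mol to +13.6 kcal/mol; here it lies inside that range. Adding 11.9 kcal/mol to the electronic barrier of each of these reactions gave the one in free energy to within 1.7 kcal/mol in at least four cases in five: the margin to keep. Here: 32.4 kcal/mol by the sum, 31.3 kcal/mol by the calculation: 1.1 kcal/mol apart, inside the margin.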